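`COc1ccc(-n2c3css[c:2]-3[c:1]([NH:4][C:5]([c:7]3occ[cH:6]3)=[O:8])c2=O)c(OC)c1`

Begin at the bond that turns. C5 carries the carbonyl oxygen O8 and a furan ring, joined through C7, whose ring oxygen sits beside the bond C5-C7. N4 carries the hydrogen H4 and the ring carbon C1. C1 belongs to a lactam ring and is bonded to the lactam carbonyl carbon on the one hand and to C2 on the other. That lactam ring is fused to a dithiole ring, whose sulfur atoms hold a bond to each other, with the first sulfur on C2, and the lactam nitrogen bears a dimethoxyphenyl group. The whole molecule is `COc1ccc(-n2c3css[c:2]-3[c:1]([NH:4][C:5]([c:7]3occ[cH:6]3)=[O:8])c2=O)c(OC)c1`, and the moving part is the bond C5-N4. What happens here is a rotation about the carbon-nitrogen bond of an N-aryl amide. C1 and H4 trade places: C1 is on the side of O8 at the outset, H4 at the finish. The source of both geometries and energies is a neural network potential, OrbMol v2.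

The forecaster judged the start to be especially well stabilised, with H4 pointing toward the lactam carbonyl beside C1 in a weak contact, O8 leaning toward the sulfur on C2 in an attractive one, and the planar amide staying conjugated with the electron-poor bicyclic ring. H4 also lay on the same side as the furan oxygen, provided the furan ring kept its favourable orientation. All these contacts were taken to be lost at the finish, where the bulky fused ring was pushed against the furan, forcing the amide or the ring to twist and leaving the dipoles less well aligned. The forecaster therefore placed the finish well above the cost a simple anilide pays for the cis form. The barrier was traced to breaking the donation of the nitrogen lone pair into the carbonyl, and this intrinsic cost was set somewhat below that of a plain amide, as the electron-poor nitrogen already shared its lone pair with the ring and the furan donated into the carbonyl. The contacts lost from the start were then added on top of that cost. At the saddle the lone pair was pictured orthogonal to the carbonyl, which would stretch the turning bond.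

Now the calculation, taking the geometry first. At the top the dihedral angle O8-C5-N4-H4 comes to 67°; it is about 180° at the outset and about 15° at the finish. The dihedral angle O8-C5-N4-C1 is about 0° at the outset, -59° at the top and about -160° at the finish. At the top both groups on N4 lean toward O8, one on each face of the carbonyl plane. Then take the atoms around the turning bond. The angle sum at N4 is 360° at the outset, about 335° at the top and 360° at the finish. C5-N4 is 1.35 Å at the outset, 1.44 Å at the top and 1.37 Å at the finish. The guess of 1.44 Å for the axis at the transition state met the computed value. The neighbouring bonds come next. C1-N4 turns as well on the way: the twist about C1-N4 (zero when flat) reads about 45° at the top, against about 5° at the outset and about 30° at the finish. The tilt about C5-C7, counted from flat, is about 0° at the outset, about 0° at the top and about 25° at the finish. The potential imitates ωB97M-V with def2-TZVPD. The energies come last, taken at these same geometries. The scale is gas-phase electronic energy, from the starting minimum. The path opens with a climb of 20.8 kcal/mol to the saddle point. The path was traced from one starting conformer. The end lies 8.6 kcal/mol above the start, which leaves a return barrier of 12.2 kcal/mol. The guess for the barrier, 18.0 kcal/mol, ended up 2.8 kcal/mol too low. For the end minus the start the forecast was 7.5 kcal/mol, 1.1 kcal/mol too low. Only one of the two ways over the top was computed.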